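The bonds to be made and broken are read from `[CH:9]#[N+:6][NH-:5].CCO[C:8](C)=[CH2:4]>>CCO[C@@:8]1(C)[CH:9]=[N:6][NH:5][CH2:4]1`: C9-C8 and N5-C4 form.

The step drawn here, read from left to right, is a 1,3-dipolar cycloaddition of a nitrile imine to an alkene.

What are the two molecules on the left? In `[CH:9]#[N+:6][NH-:5]`, the nitrile imine, C9 carries one hydrogen and a triple bond to N6. N6 bears the formal positive charge, and its neighbour N5 carries one hydrogen and the formal negative charge. In `[CH2:4]=[C:8](C)OCC`, the alkene, C4 is a methylene end, double-bonded to C8, and C8 carries a methyl group and an ethoxy group.

What stands on the right? The product `CCO[C@@:8]1(C)[CH:9]=[N:6][NH:5][CH2:4]1` is a ring of five atoms: C8, C9, N6, N5 and C4. Neither nitrogen bears a formal charge in it.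

Which bonds lose order on the way there? C9-N6, triple in the nitrile imine, is double in the ring, and C8-C4 drops to a single bond. C8 is a stereocentre in the ring, drawn with one configuration.

Both levels are run on one set of geometries, from B3LYP-D3(BJ)/def2-SVP; all energies are electronic energies in the gas phase; a reaction energy is the difference between the separate, relaxed molecules of the two sides. For this step the calculation gives a reaction energy of -58.0 kcal/mol at M06-2X/def2-TZVP and of -61.3 kcal/mol at ωB97M-V/def2-TZVP; that is a shift of -3.3 kcal/mol. For this class (323 counted steps), the same change of level shifts the reaction energy by -3.4 kcal/mol in the median, by -4.1 kcal/mol to -2.9 kcal/mol in eight of ten; among those counted, this step lies inside that span. On a further step of the class, its reaction energy at M06-2X/def2-TZVP less 3.4 kcal/mol stands for the one at ωB97M-V/def2-TZVP, with a margin of 0.7 kcal/mol, that span's farthest reach from its median; the margin is on the shift between the two levels alone, not on how accurate either level is. Applied to this step, the rule turns -58.0 kcal/mol into -61.4 kcal/mol (less 3.4 kcal/mol); at ωB97M-V/def2-TZVP the calculation gives -61.3 kcal/mol; the difference, 0.1 kcal/mol, is inside the margin.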